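What do the structures themselves show, before any calculation enters? Here is the step as drawn: `Fc1ccccc1/[CH:2]=[CH:4]\[CH2:3][SiH3:8]>>Fc1ccccc1[C@@H:2]([CH:4]=[CH2:3])[SiH3:8]`. On the left, C2 carries a phenyl ring with a fluorine on the ring carbon next to the point of attachment, and C2 is double-bonded to C4. C4 is joined to the methylene carbon C3, and C3 carries the silyl group through Si8. On the right, Si8 is bonded to C2, and C3 is the terminal carbon of a vinyl group. C2 then bears hydrogen, the fluorinated ring, the silyl group and that vinyl group, and the product is drawn as one stereoisomer at this carbon.

The step drawn here, read from left to right, is a 1,3-silyl shift of an allylsilane. Read across the arrow, Si8-C3 breaks and Si8-C2 forms. C4-C2 drops to a single bond, and C3-C4 rises to a double bond.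

What has to be known next? How high is the saddle point that separates these two minima? Does a single figure describe that height, or does the figure shift with the method applied to the same structures? And where does the step end? A height means nothing until its terms are fixed. Energies are given in electronic energy at ωB97M-V/def2-TZVP//B3LYP-D3(BJ)/def2-SVP in the gas phase, unless something else is named, and a barrier is counted from the reactant at its lowest located minimum.

On those terms, the calculation gives a 48.3 kcal/mol barrier in electronic energy above the reactant at its lowest located minimum at ωB97M-V/def2-TZVP//B3LYP-D3(BJ)/def2-SVP in the gas phase. Can that figure be quoted alone? The test is to hold the structures still and change only the method. With the saddle point and the minima on both sides kept as optimised at B3LYP-D3(BJ)/def2-SVP, the barrier in electronic energy above the reactant at its lowest located minimum in the gas phase comes to 48.3 kcal/mol at B3LYP-D3(BJ)/def2-SVP, 46.9 kcal/mol at B3LYP-D3(BJ)/def2-TZVP, 48.4 kcal/mol at M06-2X/6-31G(d), 50.8 kcal/mol at ωB97X-D/def2-SVP and 48.3 kcal/mol at ωB97M-V/def2-TZVP.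

Each change deserves a separate look, always from the method that produced the geometries. Going from B3LYP-D3(BJ)/def2-SVP to B3LYP-D3(BJ)/def2-TZVP//B3LYP-D3(BJ)/def2-SVP, in electronic energy in the gas phase, lowers the barrier, counted from the reactant at its lowest located minimum, by 1.4 kcal/mol. The next comparison starts from the same place: going from B3LYP-D3(BJ)/def2-SVP to M06-2X/6-31G(d)//B3LYP-D3(BJ)/def2-SVP, in electronic energy in the gas phase, moves the barrier, counted from the reactant at its lowest located minimum, by 0.1 kcal/mol, which counts as about the same. The last one does too: going from B3LYP-D3(BJ)/def2-SVP to ωB97X-D/def2-SVP//B3LYP-D3(BJ)/def2-SVP, in electronic energy in the gas phase, raises the barrier, counted from the reactant at its lowest located minimum, by 2.5 kcal/mol.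

What happens once the molecule is given surroundings? Going from the gas phase to a conductor-like polarizable continuum model of acetonitrile at B3LYP-D3(BJ)/def2-SVP, in electronic energy, moves the barrier, counted from the reactant at its lowest located minimum, by 0.8 kcal/mol, which counts as about the same. The same question can be put once more: going from the gas phase to the SMD (solvation model based on density) continuum model of acetonitrile at B3LYP-D3(BJ)/def2-SVP, in electronic energy, moves the barrier, counted from the reactant at its lowest located minimum, by 0.5 kcal/mol, which counts as about the same. A second solvent puts the same question again: going from the gas phase to a conductor-like polarizable continuum model of toluene at B3LYP-D3(BJ)/def2-SVP, in electronic energy, moves the barrier, counted from the reactant at its lowest located minimum, by 0.4 kcal/mol, which counts as about the same. One further check remains: going from the gas phase to the SMD (solvation model based on density) continuum model of toluene at B3LYP-D3(BJ)/def2-SVP, in electronic energy, moves the barrier, counted from the reactant at its lowest located minimum, by 0.2 kcal/mol, which counts as about the same.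

That leaves the end of the step, and the sceptic's last question: where does it lead? The path shows a reaction energy in electronic energy between the minima at the two ends of the path at B3LYP-D3(BJ)/def2-SVP in the gas phase that comes to 3.7 kcal/mol. The step has a reaction energy in electronic energy between the minima at the two ends of the path at ωB97M-V/def2-TZVP//B3LYP-D3(BJ)/def2-SVP in the gas phase that comes to 2.6 kcal/mol.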